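`C=[C:8]([C:6]#N)[CH2:7][CH:1]=O`

Which bonds change in this step, and how high is its barrier?

The bonds change in a ring of four atoms at the saddle point, C1, C6, C8 and C7, in the reaction `C=[C:8]([C:6]#N)[CH2:7][CH:1]=O>>C=[C:8]=[CH2:7].N#[C:6][CH:1]=O`. A carbon-carbon bond forms, two carbon-carbon bonds break and a carbon-carbon single bond becomes a double bond: this pattern the step shares with the other members of its class, steps that start from one molecule, all from two public data sets, all recomputed at one level. In the steps of one class the same bonds change and the same ones share an atom; the members have at most 10 non-hydrogen atoms.

Let us take the reactant slowly, one reacting atom at a time. It is a single open-chain molecule, an aldehyde that also carries a cyano group and a carbon-carbon double bond. C8 is the branching carbon: it bears a terminal methylene group through a double bond, the cyano group through C6, and C7 through a single bond. C6 is the cyano carbon, with its triple bond to nitrogen. C7 is a methylene carbon with two hydrogens, and it links C8 to C1. C1 is the aldehyde carbon, bearing one hydrogen and a double bond to oxygen. In the reactant, C1 and C6 are connected only through C7 and C8.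

In the step, the new bond C1-C6 forms, while C7-C1 and C8-C6 both break, and C7-C8 rises to a double bond. The products are two molecules: allene, whose C8 now bears two double bonds, and formyl cyanide, whose C1 now bears the cyano group.

In this class one molecule passes through the saddle point; level, geometries and harmonic frequencies: B3LYP-D3(BJ)/def2-SVP, gas phase; both barriers count from the minimum at the reactant end of the path. A barrier with zero-point energy is the electronic barrier plus the change in the energy that vibrations retain at absolute zero. This step's barrier is 93.3 kcal/mol in electronic energy and 89.8 kcal/mol with zero-point energy: a correction of -3.5 kcal/mol. Over 406 counted steps of the class: a median correction of -2.8 kcal/mol, -3.8 kcal/mol to -2.0 kcal/mol for four in five; this step's correction lies inside that range. The rule to carry over: electronic barrier less 2.8 kcal/mol gives the barrier with zero-point energy, within 1.0 kcal/mol for at least four in five counted steps. 93.3 kcal/mol less 2.8 kcal/mol leaves 90.5 kcal/mol; computed: 89.8 kcal/mol; the gap, 0.7 kcal/mol, lies inside the margin.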